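Student: Which bonds change when this molecule closes its ring, and what sits at the atoms involved?

Tutor: Look at the groups along the chain in the step as drawn: `C[C:9]#[N+:1][CH-:8]/[C:7](C1CCCC1)=[N:6]/C>>C[c:9]1[n:1][cH:8][c:7](C2CCCC2)[n:6]1C`. The step drawn here, read from left to right, is a ring closure of a C-imidoyl nitrile ylide to an imidazole. The chain of the reactant runs C9, N1, C8, C7, N6. A methyl group sits on C9 and another on N6, a cyclopentyl group sits on C7, and C8 bears one hydrogen. C9 is joined to N1 by a triple bond, N1 carries a formal positive charge, and C8 carries a formal negative charge. C8-C7 is a single bond in the reactant, and C7 is joined to N6 by a double bond. The two ends of the chain, C9 and N6, are the atoms that meet, and the new bond C9-N6 forms. The product has a five-membered ring made of C9, N1, C8, C7 and N6, and it carries neutral atoms throughout. In a Kekulé drawing of that ring, C9-N1 is a double bond, C8-C7 rises to a double bond, and C7-N6 drops to a single bond.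

All barriers rest on electronic energies from B3LYP-D3(BJ)/def2-SVP; as its zero a barrier has the reactant at its lowest located minimum; every structure stays as optimised in the gas phase; a solvent model changes the energy alone. The barrier of this step is 1.2 kcal/mol in the gas phase, 2.3 kcal/mol in a conductor-like polarizable continuum model of acetonitrile, a shift of +1.1 kcal/mol with the change of medium. Taking the 64 counted steps of the class together, the same change of medium shifts the barrier by +0.9 kcal/mol in the median, and by +0.4 kcal/mol to +1.3 kcal/mol in eight of ten; this step is one of the counted; it lies within that span. For a further step that belongs to this class, its barrier in the gas phase plus 0.9 kcal/mol stands for the one in the conductor-like model of acetonitrile; the margin that goes with the estimate is 0.5 kcal/mol, the span's greatest distance from the median; the margin is as wide as the shift scatters in the class and says nothing of a model's accuracy; more than half of the median shift is margin here (0.5 kcal/mol of 0.9 kcal/mol): the direction carries to a further step, the size much less so. Taking this step as the case, 1.2 kcal/mol plus 0.9 kcal/mol is 2.1 kcal/mol, while the conductor-like model of acetonitrile gives 2.3 kcal/mol, a distance of 0.2 kcal/mol, inside the margin; had nothing been added, 1.1 kcal/mol would lie between the two.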